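`COC(OC)[C:7]1=[CH:9][C@@H:10]2[CH:3]=[CH:4][C@H:2]1[CH2:5][CH2:6]2`

A: Two bonds have to be broken and none has to be made between atoms that start apart: C10-C6 and C2-C5 go in `COC(OC)[C:7]1=[CH:9][C@@H:10]2[CH:3]=[CH:4][C@H:2]1[CH2:5][CH2:6]2>>COC(OC)[c:7]1[cH:9][cH:10][cH:3][cH:4][cH:2]1.[CH2:5]=[CH2:6]`.

B: What class of step is that?

A: As drawn, from left to right, this step is a retro-Diels-Alder loss of an alkene from a bicyclooctadiene to an arene.

B: Walk me through the atoms.

A: C2 and C10 are the bridgeheads of the bicycle, and each carries one hydrogen. Three bridges join them: C5 and C6, C3 and C4, C7 and C9. C2 is bonded to C4, C5 and C7; C10 is bonded to C3, C6 and C9. In the reactant a double bond joins C7 and C9, another joins C3 and C4, and a single bond joins C5 and C6. C7 carries the dimethoxymethyl group, which stays on the same carbon in the drawn product.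

B: So each bond that breaks runs from a bridgehead into the saturated bridge. Where do the atoms go?

A: C5 and C6 leave as the alkene, and C5-C6 rises to a double bond. C2, C7, C9, C10, C3 and C4 remain as the ring of the arene.

B: What are the conventions for the energies?

A: The level is B3LYP-D3(BJ)/def2-SVP in the gas phase and the energies are given in electronic energy, unless something else is named; a barrier is counted from the minimum at the reactant end of the path.

B: And for the bonds?

A: Bond orders are Wiberg bond orders in the IAO basis and charges are IAO charges.

B: Start on the climb. Where do C10-C6 and C2-C5 stand on it?

A: In the calculation, at 27% of the stretch of the path in which the bonds change the electronic energy at B3LYP-D3(BJ)/def2-SVP in the gas phase is 24.1 kcal/mol above the minimum at the reactant end of the path, with C10-C6 at 1.96 Å (bond order 0.69), C2-C5 at 1.91 Å (0.71).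

B: Where does the transition state lie?

A: The transition state lies at 44% of the stretch of the path in which the bonds change.

B: How high does it stand above the reactant?

A: The computed climb comes out as a barrier in electronic energy above the minimum at the reactant end of the path at B3LYP-D3(BJ)/def2-SVP in the gas phase that comes to 29.0 kcal/mol. Beside it stands a barrier in electronic energy above the minimum at the reactant end of the path at ωB97M-V/def2-TZVP//B3LYP-D3(BJ)/def2-SVP in the gas phase that comes to 35.4 kcal/mol.

B: How far have the bond changes come at that point?

A: Judged by how far the bond changes have come, the transition state is central.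

B: Do C10-C6 and C2-C5 change together, or one after the other?

A: Along the path C10-C6 and C2-C5 change together. Along the path the bonds change in one stage.

B: At the transition state itself, how do C10-C6 and C2-C5 compare?

A: C10-C6 and C2-C5 are about equally far along at the transition state.

B: Now follow C10-C6 and C2-C5 toward the alkene.

A: Then, on the computed path, at 76% of the stretch of the path in which the bonds change the electronic energy at B3LYP-D3(BJ)/def2-SVP in the gas phase is 17.8 kcal/mol above the minimum at the reactant end of the path, with C10-C6 at 2.43 Å (bond order 0.13), C2-C5 at 2.40 Å (0.13). The point at 76% of that stretch is not the path's end: its energy stands 25.9 kcal/mol above the minimum at the product end of the path. The step has a -8.1 kcal/mol reaction energy in electronic energy between the minima at the two ends of the path at B3LYP-D3(BJ)/def2-SVP in the gas phase.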